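The groups next to the metal are read from this step: `[Rh+2:3]<-1<-2<-3<-4([O:1]C(C(C)(C)C)=[O:4])(<-[cH]5[cH]1[cH]4[cH]3[cH-]25)<-[n:6]1c(nc(N/N=C/c2ccccc2)cc1C)-c1[cH:5]cccc1>>[Rh+2:3]<-1<-2<-3<-4<-5(<-[cH]6[cH]4[cH]1[cH]3[cH-]62)([c:5]1c(cccc1)-c1[n:6]5c(cc(N/N=C/c2ccccc2)n1)C)<-[O:1]=C([OH:4])C(C)(C)C` The ligands on Rh3 at the start include cyclopentadienyl and pivalate, and N6 of the pyrimidine ring sits on the metal as well. The aryl ring hangs on the pyrimidine carbon beside N6, and C5 is the ortho carbon of that aryl ring, carrying H5. The pyrimidine also carries a methyl group beside N6 and, across the ring from N6, a hydrazone arm ending in a phenyl ring. The origin of the geometries and energies is OrbMol v2, which is a neural network potential. At the start C5 is within reach of Rh3, a contact that is not drawn. The drawing shows a metalation of an aromatic carbon by rhodium, with the proton passed to a bound carboxylate. As drawn, Rh3-C5 and H5-O4 form, and C5-H5 breaks. The start is the form with one carboxylate arm free, and the cost of reaching it from the chelate is left out. This is one step of the cycle, from a complex taken as formed.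

Working from the structures, the kind of step and a remark on the starting form, with no number in view, the forecaster read a cationic half-sandwich rhodium whose pivalate held on through O1 and left the carbonyl oxygen O4 pointing at the ortho position of the aryl ring. The costly moves, opening the chelate and turning the aryl ring toward the metal, seemed already paid, and the forecaster took what remained for a short, concerted proton shift from a pre-organised, agostic-like complex. An electron-rich, fairly basic pivalate and a cationic metal that acidified C5-H5, a bond already weakened at the start, pointed to a low barrier. The saddle point was pictured as early to central, with the metal-carbon bond almost finished and the proton roughly midway to O4. The end was read as a five-membered rhodacycle with a strong metal-aryl bond and neutral pivalic acid held through O1, and the weaker hold of a neutral acid was set against that gain. Chelation and relief of the strained agostic contact still left the step, in the forecaster's view, mildly downhill.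

OrbMol v2 imitates ωB97M-V/def2-TZVPD; a small network taught at this level on similar steps corrected its electronic energies. The system is a singly charged cation, computed without a counterion. The scale is gas-phase electronic energy, from the starting minimum. The path passes through a saddle point 7.9 kcal/mol above the start. The barrier rests on a single initial conformer. On the barrier the forecaster offered 8.0 kcal/mol, which is 0.1 kcal/mol too high. Zero-point energy is not part of the electronic energies, and a hydrogen moves in this step. The end lies 12.4 kcal/mol below the start, which leaves a return barrier of 20.3 kcal/mol. For end minus start the guess stood at -6.0 kcal/mol, 6.4 kcal/mol too high. The end holds C5 on the metal in a five-membered ring with N6 and the carbons between them, while pivalic acid stays on Rh3 through O1 and O4 carries the former H5.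

The distances begin at the metal. Rh3-C5 is 2.47 Å at the start, 2.20 Å in the transition structure and 2.03 Å at the end. The guess for Rh3-C5 at the transition state, 2.15 Å, lay 0.05 Å too short. The proton is followed next, first from the ring carbon and then onto the oxygen. C5-H5 moves from 1.08 Å at the start to 1.27 Å at the saddle. On C5-H5 in the transition structure the forecaster named 1.33 Å, which is 0.06 Å too long. H5-O4 is 1.40 Å at the saddle point and 0.98 Å at the end, and the angle C5-H5-O4 is 164° in the transition structure. The remaining contacts around the metal complete the picture. Rh3-O1 passes from 2.03 Å through 2.07 Å in the transition state to 2.14 Å. At the transition state Rh3-N6 reads 2.09 Å; it is 2.10 Å at the start and 2.09 Å at the end. At the saddle point the angle O1-Rh3-C5 comes to 101°.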